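`c1ccc(/[CH:2]=[CH:6]\[CH2:1][O:9][C:8]#[N:7])nc1>>c1ccc([C@@H:2]([N:7]=[C:8]=[O:9])[CH:6]=[CH2:1])nc1`

`CC(C)O/[CH:2]=[CH:6]\[CH2:1][O:9][C:8]#[N:7]>>CC(C)O[C@@H:2]([CH:6]=[CH2:1])[N:7]=[C:8]=[O:9]`

The two reactions shown share their class: either one, taken from left to right as drawn, is a [3,3]-sigmatropic rearrangement of an allylic cyanate or thiocyanate to an isocyanate or isothiocyanate.

One group separates the two structures: the substituent on C2 is a 2-pyridyl ring in the 2-pyridyl member and an isopropoxy group in the isopropoxy member. The labelled atoms are the same in both reactions, and what is said of them here applies to both. On the left-hand side stands an allylic cyanate. C2 is double-bonded to C6, C6 is bonded to the methylene carbon C1, C1 is bonded to O9, and O9 carries the cyano group of C8 and N7. On the right-hand side stands an isocyanate. C2 now carries the nitrogen N7 of an isocyanate group, and C6 and C1 form a terminal vinyl group on C2. The new bond is N7-C2, and O9-C1 is gone. C8-O9 rises to a double bond, and C1-C6 rises to a double bond. C6-C2 drops to a single bond, and N7-C8, triple on the left-hand side, is double on the right-hand side. The changed group sits directly on C2, an atom whose bonds change, on both sides of each reaction. The 2-pyridyl member joins it to C2 through a ring carbon, the isopropoxy member through an oxygen atom.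

Neither the kind of energy nor the level changes: each number is an electronic reaction energy at B3LYP-D3(BJ)/def2-SVP; lower means more negative or less positive, and a lower member is named only where the two differ by more than 1.0 kcal/mol; either member's reaction energy is a difference between the reactant and the product, each at its lowest located minimum: right-hand side less left-hand side; in the solvent model no structure is relaxed again: reactants and products stand as optimised in the gas phase.

The reaction energies in the gas phase are -26.4 kcal/mol (the 2-pyridyl member) and -25.0 kcal/mol (the isopropoxy member): a difference of 1.4 kcal/mol, and the 2-pyridyl member lies lower.

Taken in a conductor-like polarizable continuum model of acetonitrile, the reaction energy is -24.6 kcal/mol in the 2-pyridyl member's case and -21.7 kcal/mol in the isopropoxy member's; the difference comes to 2.9 kcal/mol, and the lower value belongs to the 2-pyridyl member.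

The isopropoxy member's reaction energy less the 2-pyridyl member's equals the energy of an exchange on paper, in which the isopropoxy member's reaction runs forwards and the 2-pyridyl member's backwards.

Putting the conductor-like model of acetonitrile in place of the gas phase shifts the 2-pyridyl member's reaction energy by +1.8 kcal/mol and the isopropoxy member's by +3.3 kcal/mol; the difference reads +1.4 kcal/mol in the gas phase and +2.9 kcal/mol in the conductor-like model of acetonitrile and so changes by 1.5 kcal/mol.

For this class the count runs over 205 pairs, which draw on 147 reactions: the median sizes are 2.8 kcal/mol for the shift of a reaction energy and 0.5 kcal/mol for the change of a difference; in eight pairs out of ten the change stays at 1.0 kcal/mol or less; ranking is possible in the gas phase for 151 pairs: in the conductor-like model of acetonitrile the ranking comes out the same in 136, opposite in none, too close to call in 15; this pair was itself counted.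

For a pair of the class that was not counted, take the difference in the conductor-like model of acetonitrile to be its value in the gas phase: within 1.0 kcal/mol of that value eight times out of ten; of the 151 ranked pairs the ranking survives in 136; one reaction energy alone shifts by 2.8 kcal/mol in the median, at least double the 0.5 kcal/mol of a difference; agreement between the two settings is counted; the accuracy of the continuum model is a separate matter.

For this pair the rule is off by 1.5 kcal/mol, a miss outside the 1.0 kcal/mol that covers eight pairs in ten; in the gas phase as in the conductor-like model of acetonitrile, the lower reaction energy belongs to the 2-pyridyl member.

How often such an estimate holds was counted on some computed cases of the class; for further cases it may hold less often.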